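In `F/[CH:1]=[CH:2]/[CH:9]=[CH2:3].CN(C)C(=O)C[CH:5]=[O:7]>>CN(C)C(=O)C[C@@H:5]1[C@H:1](F)[CH:2]=[CH:9][CH2:3][O:7]1`, fluorine sits on C1 at one end of the diene chain, C3 is an unsubstituted methylene end, and the aldehyde carbon C5 carries a methylene group bonded to the dimethylamide carbonyl. As drawn, from left to right, this step is a hetero-Diels-Alder reaction of a diene with a heterodienophile. Two bonds form, C1-C5 and C3-O7, and they close a six-membered ring. C2-C9 rises to a double bond, while C1-C2, C9-C3 and C5-O7 each drop to a single bond. The reacting atoms form a ring of six atoms at the endo transition state.

The forecaster reasoned that a carbonyl partner should be poorer than an alkene because of a strong and polarized pi bond. It reasoned that the amide carbonyl should activate the aldehyde only weakly, because the saturated carbon should break the conjugation. The forecaster expected the fluorine on C1 to raise the barrier, because that carbon would have to bond to the electrophilic carbonyl carbon. It expected the fluorine lone pairs to compensate in part. The forecaster reasoned that trading two pi bonds for two sigma bonds should release energy, and it expected less release than in an all-carbon case. It thought that moving fluorine from an alkene carbon to a saturated ring carbon would neither help nor hurt much.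

Unless the sentence names something else, read every energy as electronic energy at ωB97M-V/def2-TZVP on geometries from B3LYP-D3(BJ)/def2-SVP in the gas phase and every barrier as measured from the separated molecules. The calculation gives a barrier of 23.8 kcal/mol at ωB97M-V/def2-TZVP//B3LYP-D3(BJ)/def2-SVP in the gas phase, in electronic energy, above the separated molecules. The blind forecast of 27.0 kcal/mol for the barrier in electronic energy above the separated molecules at ωB97M-V/def2-TZVP//B3LYP-D3(BJ)/def2-SVP in the gas phase turned out 3.2 kcal/mol too high.

The same saddle point can be quoted in other kinds of energy. Next comes a barrier of 25.8 kcal/mol at ωB97M-V/def2-TZVP//B3LYP-D3(BJ)/def2-SVP in the gas phase, in electronic energy with zero-point energy, above the separated molecules. Enthalpy brings a barrier of 24.8 kcal/mol at ωB97M-V/def2-TZVP//B3LYP-D3(BJ)/def2-SVP in the gas phase, in enthalpy, above the separated molecules. The free energy opens with a barrier of 39.4 kcal/mol at ωB97M-V/def2-TZVP//B3LYP-D3(BJ)/def2-SVP in the gas phase, in free energy (harmonic, 1 atm), above the separated molecules. The treatment of the low modes then gives a barrier of 40.1 kcal/mol at ωB97M-V/def2-TZVP//B3LYP-D3(BJ)/def2-SVP in the gas phase, in free energy (low modes after Grimme, 1 atm), above the separated molecules. The standard state of a free energy names the reference condition of every species, and for dissolved molecules that condition is a fixed molar concentration in place of a fixed gas pressure. On that footing the harmonic treatment arrives at a barrier of 37.5 kcal/mol at ωB97M-V/def2-TZVP//B3LYP-D3(BJ)/def2-SVP in the gas phase, in free energy (harmonic, 1 M), above the separated molecules. The low-mode treatment arrives at a barrier of 38.2 kcal/mol at ωB97M-V/def2-TZVP//B3LYP-D3(BJ)/def2-SVP in the gas phase, in free energy (low modes after Grimme, 1 M), above the separated molecules.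

The path closes with a reaction energy of -18.1 kcal/mol at B3LYP-D3(BJ)/def2-SVP in the gas phase, in electronic energy, between the minima at the two ends of the path. The same minima show a reaction energy of -19.6 kcal/mol at ωB97M-V/def2-TZVP//B3LYP-D3(BJ)/def2-SVP in the gas phase, in electronic energy, between the minima at the two ends of the path. The third figure is a reaction energy of -30.2 kcal/mol at ωB97M-V/def2-TZVP//B3LYP-D3(BJ)/def2-SVP in the gas phase, in electronic energy, between the separate, relaxed molecules of the two sides. The blind forecast of -22.0 kcal/mol for the reaction energy in electronic energy between the separate, relaxed molecules of the two sides at ωB97M-V/def2-TZVP//B3LYP-D3(BJ)/def2-SVP in the gas phase turned out 8.2 kcal/mol too high.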